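`CC(=O)[N-:5][N+:1](C)=[CH2:8].C=CC[CH:3]=[CH2:7]`

Two bonds have to be made, C8-C7 and N5-C3, and nothing has to be broken outright in this reaction: `CC(=O)[N-:5][N+:1](C)=[CH2:8].C=CC[CH:3]=[CH2:7]>>C=CC[C@H:3]1[N:5](C(C)=O)[N:1](C)[CH2:8][CH2:7]1`. The molecule on the left, `C=[N+](C)[N-]C(C)=O`, is a chain of two nitrogens with a methylene end. The alkene `C=CCC=C` carries two terminal double bonds, and the product is `C=CC[C@@H]1CCN(C)N1C(C)=O`. As drawn, from left to right, this step is a 1,3-dipolar cycloaddition of an azomethine imine to an alkene.

Start with the azomethine imine. N1 carries a methyl group and the formal positive charge, and it is double-bonded to C8, a methylene carbon with two hydrogens. N5 carries the formal negative charge and an acetyl group, joined through the carbonyl carbon. The two nitrogens are bonded to each other, and that nitrogen-nitrogen bond stays in place through the step. So the reacting ends of this molecule are C8 and N5, with N1 between them.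

On the alkene, the reacting double bond is C7-C3. C7 is a terminal methylene carbon with two hydrogens. C3 has one hydrogen and an allyl group: one methylene carbon, then a second double bond. That second double bond is drawn unchanged in the product.

Now the connections. C8 bonds to C7, the two methylene ends meeting, and C8-C7 forms. N5 bonds to C3, the carbon with the allyl group, and N5-C3 forms. So the nitrogen with the acetyl group ends up on the substituted alkene carbon. C8-N1 drops to a single bond. C7-C3 drops to a single bond. Both formal charges are gone in the product, where N1 and N5 are neutral ring nitrogens.

The product holds a five-membered ring of two nitrogens and three carbons. Going round it gives C3, N5, N1, C8, C7 and back to C3. The methyl group stays on N1, the acetyl group on N5 and the allyl group on C3, and C3 is a stereocentre in the drawn product. C7 and C8 are now ring methylene groups. The saddle point of this step has the exo shape.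

How far a bond has come means the share that it has made of its change in Wiberg bond order between the path's two ends; energies are electronic, at B3LYP-D3(BJ)/def2-SVP, in the gas phase, counted from the complex of the two partners. The step has a barrier of 7.3 kcal/mol and a reaction energy of -41.6 kcal/mol. The saddle point in numbers: C8-C7 2.21 Å (bond order 0.35) and N5-C3 2.36 Å (bond order 0.24). At the saddle point the two forming bonds have come 30% of their way on the mean; its class, 120 steps computed alike, has a median of 31%, with eight of ten from 27% to 34%: this step lies inside that span. These steps split at their median reaction energy, -37.5 kcal/mol: the more downhill half has its saddle points at a median of 31%, the other half at 32%: in this class the two halves do not part clearly; this step is of the more downhill half. Its class beside two others computed alike, in the order of their median reaction energies; each gives that median and the median of how far the bonds have come at the saddle points: this step's own class, 120 steps: -37.5 kcal/mol, 31%; 614 steps of the kind a hetero-Diels-Alder reaction of a diene with a heterodienophile: -15.4 kcal/mol, 43%; 46 steps of the kind a 1,3-shift of a silyl group from nitrogen to oxygen: +9.2 kcal/mol, 51%.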